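How far apart are the reacting atoms at the transition state of `c1ccc([C:4]#[N+:6][S-:1])cc1.c1cc(C[C:2]#[CH:9])co1>>c1ccc(-[c:4]2[n:6][s:1][c:2](Cc3ccoc3)[cH:9]2)cc1`, and how high is the climb to reach it?

On seeing these structures the forecaster thought of a reactive, rather unstable dipole meeting an unactivated terminal alkyne. As drawn, from left to right, this step is a 1,3-dipolar cycloaddition of a nitrile sulfide to an alkyne. Partner A is `[S-:1][N+:6]#[C:4]c1ccccc1`, which bears S1, C4 and N6, and partner B is `[CH:9]#[C:2]Cc1ccoc1`, which bears C2 and C9. Let us read the drawing patiently. S1 carries the formal negative charge and N6 the formal positive one, and C4 bears the phenyl ring. C9 is the terminal alkyne carbon, while C2 carries the methylene group that leads to the furan ring. Two bonds form, C4-C9 and S1-C2. The product as drawn has a five-membered ring holding sulfur and nitrogen.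

Now follow the forecast. The forecaster judged the barrier from what reactive dipoles should need with unactivated terminal alkynes. The forecaster assumed that the furylmethyl group would not greatly change that barrier. For the geometry, the forecaster reasoned that two small carbon atoms with good orbital overlap would come close at the transition state. It expected S1-C2 to stay long because of the large third-row sulfur atom. The forecaster expected the step to be strongly downhill, and it expected an early transition state on that ground, with both forming bonds still well stretched.

Take the geometry next. The calculation finds a transition state with a single imaginary frequency of 370i cm-1, and the path has a single stage. The contact between the two carbons stands at a C4-C9 distance of 2.26 Å at the transition state. The forecast of 2.25 Å for C4-C9 was 0.01 Å too short, which counts as a hit. On the sulfur side there is an S1-C2 distance of 2.81 Å. The forecast of 2.55 Å for S1-C2 was 0.26 Å too short. For scale, the product shows a C4-C9 distance of 1.44 Å at the product end of the path and an S1-C2 distance of 1.74 Å.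

How far have the bonds come at that point? By bond order is meant the Wiberg bond order in the IAO basis, by charge the IAO charge, at B3LYP-D3(BJ)/def2-SVP. The saddle point has a bond order of 0.24 for C4-C9 at the transition state and a bond order of 0.20 for S1-C2. The two bonds drawn triple in the partners stand at a bond order of 2.16 for C4-N6 and a bond order of 2.62 for C9-C2. C4-C9 has made 20% of its change in bond order, and S1-C2 has made 17% of its change in bond order. On average the two forming bonds stand at 18% of their change in bond order. The blind forecast that the transition state would be early holds: the transition state is early.

That leaves the energy. Unless the sentence names something else, read every energy as electronic energy at ωB97M-V/def2-TZVP on geometries from B3LYP-D3(BJ)/def2-SVP in the gas phase and every barrier as measured from the separated molecules. The step as a whole comes out at a reaction energy of -87.4 kcal/mol between the separate, relaxed molecules of the two sides, in electronic energy at ωB97M-V/def2-TZVP//B3LYP-D3(BJ)/def2-SVP in the gas phase. Bending the partners into their saddle-point shapes has its price: the electronic distortion energy of partner B at B3LYP-D3(BJ)/def2-SVP in the gas phase, 7.0 kcal/mol, is smaller than that of partner A, 13.2 kcal/mol. Against that price stands an electronic interaction energy of -13.6 kcal/mol between the two distorted partners at the transition state at B3LYP-D3(BJ)/def2-SVP in the gas phase. For the climb itself, the calculation first gives a barrier of 6.7 kcal/mol above the separated molecules, in electronic energy at B3LYP-D3(BJ)/def2-SVP in the gas phase. The figure to settle on is a barrier of 10.6 kcal/mol above the separated molecules, in electronic energy at ωB97M-V/def2-TZVP//B3LYP-D3(BJ)/def2-SVP in the gas phase. The blind forecast of 13.5 kcal/mol for the barrier in electronic energy above the separated molecules at ωB97M-V/def2-TZVP//B3LYP-D3(BJ)/def2-SVP in the gas phase was 2.9 kcal/mol too high.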